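`CC(=O)OC[C:3]1([N+:2](=[O:1])[O-:8])CCCC[CH2:5]1>>CC(=O)OC[C:3]1=[CH:5]CCCC1.[N:2](=[O:1])[OH:8]`

`C1CC([C:3]2([N+:2](=[O:1])[O-:8])CCCC[CH2:5]2)C1>>[O:1]=[N:2][OH:8].C1CC([C:3]2=[CH:5]CCCC2)C1`

The two reactions drawn here belong to one class: read from left to right, each is a five-centre loss of nitrous acid from a nitroalkane.

One group separates the two structures: the acetoxymethyl member carries an acetoxymethyl group where the cyclobutyl member carries a cyclobutyl group. Each reactant is a six-membered carbon ring bearing two substituents on one ring carbon. In the acetoxymethyl member, the varied substituent is a methylene whose other bond runs to the oxygen of an acetate ester; in the cyclobutyl member, it is a four-membered carbon ring attached through one of its ring carbons. The ring carbon that bears this group is C3, which also holds the nitro group through C3-N2, with O1 and O8 on N2. Next to C3 stands C5, a ring methylene that supplies H5. In both reactions, H5-O8 forms, H5-C5 breaks and C3-N2 breaks, while C5-C3 rises to a double bond. The varied group sits directly on C3, an atom at which a bond breaks and a double bond arises. The products are nitrous acid, made up of N2, O1, O8 and H5, and a cyclohexene that carries the varied group on C3.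

Every barrier below is an electronic energy in the gas phase; gaps of 1.0 kcal/mol or less are left uncalled; both levels use one set of geometries, optimised at B3LYP-D3(BJ)/def2-SVP; a barrier means, for both members, the height above the reactant at its lowest located minimum. At B3LYP/def2-SVP one finds a barrier of 43.8 kcal/mol for the acetoxymethyl member and of 45.9 kcal/mol for the cyclobutyl member: the acetoxymethyl member has the lower barrier, by 2.1 kcal/mol. At B3LYP-D3(BJ)/def2-SVP, the acetoxymethyl member has a barrier of 44.7 kcal/mol and the cyclobutyl member one of 46.6 kcal/mol: the acetoxymethyl member has the lower barrier, by 1.9 kcal/mol. From B3LYP/def2-SVP to B3LYP-D3(BJ)/def2-SVP the acetoxymethyl member's barrier moves by +0.9 kcal/mol and the cyclobutyl member's by +0.7 kcal/mol; the gap, the cyclobutyl member's barrier less the acetoxymethyl member's, goes from +2.1 kcal/mol to +1.9 kcal/mol: a move of 0.2 kcal/mol. With 88 pairs of 93 reactions of this class counted, a single barrier moves by a median of 0.5 kcal/mol, the gap of a pair by a median of 0.5 kcal/mol, signs left aside; eight of ten gaps stay within 1.6 kcal/mol; taken over the 48 pairs whose gap is called at B3LYP/def2-SVP: the same order at B3LYP-D3(BJ)/def2-SVP in 36, the other order in none, too close to call in 12; this pair is one of those counted. As for a further pair of this class, the gap at B3LYP-D3(BJ)/def2-SVP is estimated as the gap at B3LYP/def2-SVP, plus or minus 1.6 kcal/mol in eight cases of ten; a barrier by itself moves by 0.5 kcal/mol in the median, no further than a gap (0.5 kcal/mol); the 1.6 kcal/mol comes from the spread of the gaps' moves and says nothing of the error of either level. Here the gap moves by 0.2 kcal/mol, which is within the allowance of 1.6 kcal/mol; and the order stands: the lower barrier is the acetoxymethyl member's at B3LYP/def2-SVP and at B3LYP-D3(BJ)/def2-SVP.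

How often such an estimate holds was counted on some computed cases of the class; for further cases it may hold less often.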